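The forecaster could see the structures and which bonds change; it could see no number of the calculation. The reaction as drawn is `Cc1cc(ccn1)COc1cc(C#N)c[c:1](n1)[Cl:7].c1cn[n-:6]c1>>c1n[n:6](-[c:1]2cc(C#N)cc(n2)OCc2ccnc(c2)C)cc1.[Cl-:7]`. What happens here is an attack by an anionic nucleophile at a halogen-bearing aromatic carbon. In the drawing, C1-N6 forms and C1-Cl7 breaks, and C1 is the ring carbon that bears the chlorine.

What has to be known to estimate a barrier? The forecaster reasoned that the pyrazolide is a delocalised and fairly weak nucleophile. It reasoned that the attack would cost this anion real charge stabilisation. The forecaster judged that the ring was only moderately activated. It thought the two partners would be strongly bound through contacts with the ring hydrogens. It reasoned that part of this binding would have to be given up to reach the attacking geometry. From these arguments the forecaster inferred a value for the barrier.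

What has to be known about the geometry? The forecaster pictured C1-N6 as substantially formed at the saddle point. It expected the ring carbon to be pyramidalising there. C1-Cl7 should be only moderately stretched at that point, the forecaster reasoned, with the departure of chloride only beginning to advance.

Each of these claims needs a number. The neural network potential OrbMol v2 provided both geometries and energies. Throughout, counting starts at the two partners' complex, in gas-phase electronic energy.

How high is the climb? The calculation shows a barrier of 9.3 kcal/mol. The blind guess of 14.0 kcal/mol for the barrier lay 4.7 kcal/mol too high. And what is the energy of the whole step? It comes to a -41.1 kcal/mol reaction energy from one end of the path to the other, the products lying together as one complex. The start is one located arrangement of the partners, in one conformer, which need not be the lowest.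

The geometry needs its own terms. Charges and Wiberg bond orders are from GFN2-xTB. For the new bond, the saddle point has C1-N6 at 2.00 Å in the transition state. The forecast of 1.85 Å for C1-N6 was 0.15 Å too short. The scale for that distance comes from the product, with a C1-N6 length of 1.40 Å in the path's last minimum. How much bond is present at the saddle point? The answer is C1-N6 with a bond order of 0.38 at the transition state. And what has happened to the charge between the partners? The pyrazolide has given up electron density at the saddle point, and the substrate has taken up electron density at the saddle point.

That leaves the bond to chlorine. The same structure shows C1-Cl7 with a bond order of 0.90 in the transition state. Its length needs a reference, which is C1-Cl7 at 1.75 Å at the reactant end, and the saddle point has C1-Cl7 of length 1.78 Å at the saddle point. The guess of 2.02 Å for C1-Cl7 was 0.24 Å too long. The potential aims to copy ωB97M-V in def2-TZVPD. The energy of the saddle point was lowered by three tenths of a kcal/mol, to agree with DFT on like steps.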